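Which bonds change, and between which atoms, when this nitrile imine meets this bromine-bearing alkyne? In the reaction as drawn, `COC(=O)[C:6]#[N+:5][N-:4]C.Br[C:7]#[CH:9]>>COC(=O)[c:6]1[n:5][n:4](C)[c:7](Br)[cH:9]1`, a methyl ester group sits on C6 and a methyl group sits on N4, while a bromine atom sits on C7 and a hydrogen atom sits on C9. As drawn, from left to right, this step is a 1,3-dipolar cycloaddition of a nitrile imine to an alkyne.

The nitrile imine `C[N-:4][N+:5]#[C:6]C(=O)OC` offers an open chain of three reacting atoms: C6, N5 and N4. C6 is joined to N5 by a triple bond, and N5 is joined to N4 by a single bond. N5 carries the formal plus charge and N4 carries the formal minus charge. N5 stands in the middle of the chain and bears no group of its own, so the two ends of the chain are C6 and N4. C6 is bonded to the carbonyl carbon of the ester group and bears no hydrogen.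

The alkyne `[CH:9]#[C:7]Br` offers two reacting atoms, C7 and C9, joined by a triple bond. Each of these two carbons bears one group: bromine on C7 and hydrogen on C9.

Two bonds form in this step, one at each end of the chain. C6-C9 forms between the carbon bearing the ester group and the carbon bearing hydrogen. N4-C7 forms between the nitrogen bearing the methyl group and the carbon bearing bromine. In a Kekulé drawing of the product, C6-N5 drops to a double bond and C9-C7 drops to a double bond. No group leaves either molecule.

What is new in the product `COC(=O)[c:6]1[cH:9][c:7](Br)[n:4](C)[n:5]1` is a five-membered ring of C6, N5, N4, C7 and C9, and it carries no formal charges. C6, N4, C7 and C9 keep the groups they bore, and N5 still bears none.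

Both barriers count from the separated molecules, at B3LYP-D3(BJ)/def2-SVP, with geometries and harmonic frequencies of that level, as ideal gases at 298.15 K and 1 atm each; in this class two molecules meet at the saddle point. A Gibbs free energy of activation adds to the electronic barrier the changes in zero-point energy, thermal enthalpy and, times minus the temperature, entropy. This reaction's barrier: 3.7 kcal/mol in electronic energy, 15.1 kcal/mol in free energy; the correction is +11.4 kcal/mol. By itself the entropy term is +11.4 kcal/mol: two molecules that moved freely are one unit at the saddle point, and that motion is now vibration. In the 108 reactions counted for this class the median correction is +12.3 kcal/mol, four in five from +11.3 kcal/mol to +13.9 kcal/mol; here it lies inside that range. Among these reactions a correction of +12.3 kcal/mol brought the electronic barrier to the one in free energy, within a margin of 1.6 kcal/mol, in at least four cases in five. This reaction's own sum, 16.0 kcal/mol, misses the computed 15.1 kcal/mol by 0.9 kcal/mol: inside the margin.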